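Bonds to make and break in `c1cc([C:5](/[CH:2]=[CH:3]/COC[CH:9]=[CH2:8])=[CH2:1])ccn1>>c1cc([C:5]2=[CH:2][C@H:3]3COC[C@H:9]3[CH2:8][CH2:1]2)ccn1`, by atom label: C3-C9 and C1-C8 form, C2-C5 rises to a double bond, and C3-C2, C5-C1 and C9-C8 each drop to a single bond. So two bonds form and no bond breaks outright; the other four only change order.

Now the reactant, read along its chain. C1 is a terminal methylene carbon, doubly bonded to C5. C5 carries a six-membered ring holding one nitrogen, attached at the ring carbon opposite that nitrogen. C5 is also singly bonded to C2, and C2 is doubly bonded to C3. These four carbons, C1, C5, C2 and C3, are the diene, with C1 and C3 as its ends. From C3 a tether runs off: a methylene, an ether oxygen, a second methylene, then C9. C9 is doubly bonded to the terminal carbon C8, and this pair is the alkene partner in the same molecule. As drawn, this is an intramolecular Diels-Alder reaction. The labels fix the pairing: C3 meets C9, the two atoms that carry the tether, and C1 meets C8, the two terminal methylene carbons.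

Now the product. C5, C2, C3, C9, C8 and C1 make up a six-membered carbocycle with one double bond, between C5 and C2, and the nitrogen-bearing ring still stands on C5. C1 and C8 are now ring methylenes. C3 and C9 each keep one hydrogen and are drawn as defined stereocentres. The tether closes a five-membered ring of four carbons and one oxygen, fused to the carbocycle at C3 and C9.

So how high is the barrier to this ring closure?

Each number in a solvent rests on single points at the gas-phase geometries, in electronic energy at B3LYP-D3(BJ)/def2-SVP, and is set against the gas phase; the barrier is counted from the minimum at the reactant end of the path; up to 0.5 kcal/mol counts as about the same. For this ring closure the calculation gives a barrier of 16.2 kcal/mol in the gas phase. Acetonitrile lowers the barrier by 0.7 kcal/mol in the conductor-like model and lowers it by 0.7 kcal/mol in SMD. Toluene lowers the barrier by 0.4 kcal/mol in the conductor-like model and lowers it by 0.3 kcal/mol in SMD: both count as about the same as in the gas phase. Between the two solvents in the conductor-like model the barrier differs by 0.3 kcal/mol, which counts as about the same. Charges are IAO charges. The labelled atoms are the diene carbons C1, C5, C2 and C3 and the alkene carbons C9 and C8, where C3-C9 and C1-C8 form, C2-C5 rises to a double bond, and C3-C2, C5-C1 and C9-C8 each drop to a single bond. At the transition state the labelled atoms bear about as much charge, signs aside, as at the reactant end of the path. In every 100 steps computed alike whose labelled atoms bear about as much charge, signs aside, at the transition state, acetonitrile in the conductor-like model lowers the barrier in 48, raises it in 17 and leaves it about the same in 35: this step belongs to the 48 with the lower barrier; in SMD acetonitrile lowers this step's barrier.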